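`CC(=O)N[CH:4]=[CH2:5].C[C:2](=[O:3])[O:9][OH:7]`

What sits on the reacting atoms? C4 of the alkene carries one hydrogen and the nitrogen of an amide, and that nitrogen also bears a hydrogen and an acetyl group. C5, at the other end of the double bond, is a methylene end. The reaction as drawn is `CC(=O)N[CH:4]=[CH2:5].C[C:2](=[O:3])[O:9][OH:7]>>CC(=O)N[C@@H:4]1[CH2:5][O:7]1.C[C:2]([OH:3])=[O:9]`.

The step drawn here, read from left to right, is an epoxidation of an alkene by a peracid (the Prilezhaev reaction).

What does the peracid bring? In `C[C:2](=[O:3])[O:9][OH:7]`, C2 carries a methyl group, a double bond to O3 and a single bond to O9. O9 is joined to O7, and O7 carries H7. The acetyl group on the nitrogen of `C=CNC(C)=O` and the methyl group on C2 stay as they are throughout the drawn change.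

What happens at the alkene? O7 becomes attached to both of its carbons: C5-O7 is a new bond, C4-O7 is a new bond, and C5-C4 drops to a single bond. The result is `CC(=O)N[C@@H:4]1[CH2:5][O:7]1`, an epoxide with a three-membered ring of C4, C5 and O7. The nitrogen now stands on a ring carbon, and C4 is drawn with a defined configuration.

What happens in the peracid? O7-O9 breaks, and O7-H7 breaks as well. H7 moves to the oxygen of the former double bond, so H7-O3 forms. C2-O3 drops to a single bond, and O9-C2 rises to a double bond. The second product is acetic acid, `C[C:2](=[O:9])[OH:3]`, with O3 as its hydroxyl oxygen and O9 as its carbonyl oxygen.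

Barriers from the separated molecules, in electronic energy, in the gas phase, on geometries optimised at B3LYP-D3(BJ)/def2-SVP.

At M06-2X/def2-TZVP this step's barrier is 26.0 kcal/mol, at ωB97M-V/def2-TZVP 22.8 kcal/mol: a move by -3.2 kcal/mol. Among the 176 steps of its class computed alike the median move is -3.9 kcal/mol; between -4.4 kcal/mol and -3.1 kcal/mol lie eight of ten: this step lies inside that span. In eight of ten or more of these steps the class's median, added to the barrier at M06-2X/def2-TZVP, gave the barrier at ωB97M-V/def2-TZVP to within 0.8 kcal/mol: on a next step of the class computed alike allow for that much. This step's own sum, 22.1 kcal/mol, misses its barrier at ωB97M-V/def2-TZVP by 0.7 kcal/mol: within the allowance; without the median added the miss is 3.2 kcal/mol; this step is one of the 176 steps counted.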